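The forecaster had before it the two drawn structures, the list of bonds that change, the method and the medium, and nothing that a calculation returns: no energy, no distance, no bond order. The reactant is `N[c:6]1[cH:5][nH:8]c(O)n1`, a five-membered ring in which C6 bears an amino group and its neighbour C5 bears the hydrogen H5. The product is `N[C@@H:6]1[C-:5]=[NH+:8]C(O)=N1`. In it the former H5 stands on C6, which now has four single bonds, while C5 carries a formal negative charge and the adjacent ring nitrogen N8 a formal positive one. With labels the step is `N[c:6]1nc(O)[nH:8][cH:5]1>>N[C@H:6]1N=C(O)[NH+:8]=[C-:5]1`. C5-H5 breaks and C6-H5 forms, and the three reacting atoms C5, C6 and H5 make up a three-membered ring at the transition state.

From these drawings the forecaster reasoned that the product should be a species of high energy. It reasoned that the ring gives up its cyclic conjugation and that charge separation builds up between C5 and N8. The forecaster concluded that a transition state leading to such a product should look like that product and would therefore be late. On the barrier, the forecaster argued that a shift of hydrogen between two adjacent carbons should be costly in itself, since both partial bonds would have to be held by the one orbital of hydrogen. It reasoned that the lost ring stabilisation and the charge separation would add to this cost, so that the climb was expected to be very high. For the geometry, the forecaster pictured H5 bridging the edge between C5 and C6. The breaking bond was expected to be stretched further than the forming bond remains from its final length, and both distances were expected to lie above a normal covalent value.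

The geometry comes first. The calculation places C5-H5 and C6-H5 on either side of the bridging hydrogen, starting from C5-H5 measuring 1.09 Å at the reactant end of the path and ending with C6-H5 measuring 1.12 Å at the product end of the path. At the saddle point the calculation gives unequal distances: C5-H5 at the transition state, 1.49 Å, is longer than C6-H5, 1.25 Å. To say how far each bond has come, a convention is needed: by bond order is meant the Wiberg bond order in the IAO basis, by charge the IAO charge, at B3LYP-D3(BJ)/def2-SVP. On that basis the calculation gives a C6-H5 bond order of 0.57 at the transition state and a C5-H5 bond order of 0.32. Expressed as progress, C6-H5 stands at 64% of its change in bond order, and C5-H5 stands at 69% of its change in bond order. As to their relation, C5-H5 and C6-H5 are about equally far along at the transition state, and the calculation gives a synchronicity of 0.97 at the transition state. The ring skeleton responds as well, with a C6-C5 bond order of 1.14 at the transition state and a C5-N8 bond order of 1.27. The charges at the migration origin can be followed too: the calculation gives a charge of -0.22 e on C5 at the reactant end of the path and a charge of -0.27 e on C5 at the transition state.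

The energies need their own convention: what follows is electronic energy at ωB97M-V/def2-TZVP on geometries from B3LYP-D3(BJ)/def2-SVP in the gas phase wherever nothing else is named, with each barrier counted from the minimum at the reactant end of the path. The calculation gives a reaction energy of 48.9 kcal/mol in electronic energy between the minima at the two ends of the path at ωB97M-V/def2-TZVP//B3LYP-D3(BJ)/def2-SVP in the gas phase. The height of the saddle point was evaluated with three functionals: on this one geometry the barrier in electronic energy above the minimum at the reactant end of the path in the gas phase comes to 61.9 kcal/mol at B3LYP-D3(BJ)/def2-SVP, 60.0 kcal/mol at M06-2X/def2-TZVP and 57.5 kcal/mol at ωB97M-V/def2-TZVP.

The guesses can now be taken one at a time. On the character of the saddle point, the blind forecast that the transition state would be late holds: this is a late transition state. On the forming bond, the blind forecast of 1.29 Å for C6-H5 at the transition state came out 0.04 Å too long, which counts as a hit. On the breaking bond, the forecast of 1.42 Å for C5-H5 came out 0.07 Å too short, which counts as a hit. On the height of the climb, the blind forecast of 72.0 kcal/mol for the barrier in electronic energy above the minimum at the reactant end of the path at ωB97M-V/def2-TZVP//B3LYP-D3(BJ)/def2-SVP in the gas phase came out 14.5 kcal/mol too high.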